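I start from the drawing: `CC(C)(C)[N:2]=[N+:4]=[N-:5].FC[C:8]#[CH:1]>>CC(C)(C)[n:2]1[n:4][n:5][c:8](CF)[cH:1]1`. The forecaster pictured two molecules that would both have to bend on the way to the transition state. The step drawn here, read from left to right, is a 1,3-dipolar cycloaddition of an azide to an alkyne. Partner A is `CC(C)(C)[N:2]=[N+:4]=[N-:5]`, which bears N2, N4 and N5, and partner B is `[CH:1]#[C:8]CF`, which bears C1 and C8.

I read the drawing atom by atom. N2 carries the tert-butyl group. N5 is the other end of the azide chain, with N4 between them. C1 is the terminal carbon, with its hydrogen. C8 carries the fluoromethyl group. Two bonds form, N2-C1 and N5-C8. The product ring has five atoms. The drawing gives me the connections and nothing more, so I turn to what the forecaster made of them.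

I take the barrier first. The forecaster reasoned that distortion would govern it. It thought the azide and the alkyne would have to pay for bending toward the shape of the transition state. The forecaster judged that the electronic match of the partners would be weak. It argued that a simple alkyl azide would be neither strongly electron-rich nor electron-poor. The forecaster thought the fluoromethyl group would help a little, since one carbon would insulate its inductive effect. The forecaster expected the tert-butyl group beside the forming N2-C1 bond to raise the barrier somewhat. The forecaster inferred a single figure for the barrier from those costs.

Now the geometry. The forecaster expected both forming bonds to be long at the transition state. It expected N2-C1 to be the shorter of the two. The forecaster reasoned that a strongly exothermic step should reach an early transition state. It inferred that bond formation would still have a long way to go there.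

That leaves three questions for the calculation: how long, how far, how high. I commit to that order.

How long comes first. Take the nitrogen with the tert-butyl group: the optimised structure has N2-C1 at 2.17 Å at the transition state. The forecast of 2.20 Å for N2-C1 proved 0.03 Å too long, which counts as a hit. Now the terminal nitrogen, where the calculation finds N5-C8 at 2.18 Å. The forecast of 2.30 Å for N5-C8 proved 0.12 Å too long, which counts as a hit. For scale, the finished ring has N2-C1 at 1.36 Å at the product end of the path and N5-C8 at 1.36 Å.

Lengths are done, and I switch measures. Bond orders are Wiberg bond orders in the IAO basis and charges are IAO charges, at B3LYP-D3(BJ)/def2-SVP. The two new bonds show a bond order of 0.30 for N2-C1 at the transition state and a bond order of 0.29 for N5-C8. The azide chain keeps a bond order of 1.47 for N2-N4 and a bond order of 2.12 for N4-N5, and the alkyne carbons keep a bond order of 2.53 for C1-C8. How far has each new bond come? N2-C1 has covered 23% of the way to its product bond order, and N5-C8 has covered 22% of the way to its product bond order. At the transition state, N2-C1 and N5-C8 are about equally far along. The two forming bonds have made 22% of their change in bond order on average at the transition state. The blind forecast that the transition state would be early holds: the transition state is early.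

I check the charge on each partner. Partner A has given up 0.03 e of charge at the transition state, and partner B has taken up 0.03 e of charge at the transition state. I also check the shape of the whole path. The path runs in one stage.

Energies are the last question. Here the level is ωB97M-V/def2-TZVP//B3LYP-D3(BJ)/def2-SVP in the gas phase, energies are told in enthalpy and a barrier is measured from the separated molecules, save where something else is named. I begin with the whole step, for which the calculation gives a -72.4 kcal/mol reaction energy at ωB97M-V/def2-TZVP//B3LYP-D3(BJ)/def2-SVP in the gas phase, in enthalpy, between the separate, relaxed molecules of the two sides. Then I build the barrier from its parts. The price of bending comes in here: the electronic distortion energy of partner A at B3LYP-D3(BJ)/def2-SVP in the gas phase, 18.2 kcal/mol, is larger than that of partner B, 8.4 kcal/mol. Next is the contact between the two partners, where the computed structures give an electronic interaction energy of -12.4 kcal/mol between the two distorted partners at the transition state at B3LYP-D3(BJ)/def2-SVP in the gas phase. Behind these parts stands a 14.2 kcal/mol barrier at B3LYP-D3(BJ)/def2-SVP in the gas phase, in electronic energy, above the separated molecules. One number remains, and I go straight to it: the calculation gives a 20.1 kcal/mol barrier at ωB97M-V/def2-TZVP//B3LYP-D3(BJ)/def2-SVP in the gas phase, in enthalpy, above the separated molecules. The blind forecast of 24.0 kcal/mol for the barrier in enthalpy above the separated molecules at ωB97M-V/def2-TZVP//B3LYP-D3(BJ)/def2-SVP in the gas phase proved 3.9 kcal/mol too high.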